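The groups on and next to the reacting atoms can be read from the reaction as drawn: `[CH:7]#[N+:4][CH2-:6].Cc1ccc([C:3]#[C:5]C)cc1>>Cc1ccc([C:3]2=[C:5](C)[CH2:6][N:4]=[CH:7]2)cc1`. As drawn, from left to right, this step is a 1,3-dipolar cycloaddition of a nitrile ylide to an alkyne. The ylide is a chain of three heavy atoms with nitrogen in the middle. N4 bears the formal positive charge and a triple bond to C7, a terminal carbon with one hydrogen, and C6 at the other end is a methylene carbon with the formal negative charge. The alkyne has different groups at its two carbons: C3 bears a para-tolyl group and C5 bears a methyl group. Two bonds form between the partners. C7-C3 joins the hydrogen-bearing end of the ylide to the tolyl-bearing alkyne carbon, and C6-C5 joins the methylene end to the methyl-bearing alkyne carbon. What is new in the product, `C[C:5]1=[C:3](c2ccc(C)cc2)[CH:7]=[N:4][CH2:6]1`, is a five-membered ring of C3, C5, C6, N4 and C7, in which C3-C5 is a double bond, N4 bears a double bond to C7, and the formal charges are gone. Counted from the complex of the two partners: electronic energies, gas phase, geometries from B3LYP-D3(BJ)/def2-SVP throughout. +0.3 kcal/mol: by so much this step's barrier moves from B3LYP-D3(BJ)/def2-SVP, 15.9 kcal/mol, to B3LYP-D3(BJ)/def2-TZVP, 16.2 kcal/mol. Its class, 42 steps computed alike, has a median of +0.4 kcal/mol for that change, with eight of ten from -0.2 kcal/mol to +0.6 kcal/mol: this step lies inside that span. A small median move, +0.4 kcal/mol: the allowance is what to mind; for a next step computed alike expect the barrier at B3LYP-D3(BJ)/def2-TZVP within 0.6 kcal/mol of its barrier at B3LYP-D3(BJ)/def2-SVP plus the class's median: of the steps counted, eight of ten or more bear that out. With nothing added this step's barriers at B3LYP-D3(BJ)/def2-SVP and at B3LYP-D3(BJ)/def2-TZVP lie 0.3 kcal/mol apart; the sum with the median, 16.3 kcal/mol, is 0.1 kcal/mol off, within the allowance. This step is one of the 42 steps counted.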